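`C[C:2](=O)[O:8]/[CH:4]=[C:5](/CC#N)[C:3](C)=[O:6]>>C[C:2](=O)[O:6]/[C:3](C)=[C:5](/CC#N)[CH:4]=[O:8]`

`C[C:2](=O)[O:8]/[CH:4]=[C:5](/F)[C:3](C)=[O:6]>>C[C:2](=O)[O:6]/[C:3](C)=[C:5](/F)[CH:4]=[O:8]`

The two reactions drawn here belong to one class: read from left to right, each is a 1,5-shift of an acyl group between the two oxygens of an enol ester of a 1,3-dicarbonyl compound.

One group on C5 separates the two structures: the cyanomethyl member carries a cyanomethyl group there, a methylene bearing a cyano group, and the fluoro member carries a fluorine atom. The rest of the two molecules is the same. Each reactant is built on a chain of three carbons, C4, C5 and C3. C4 bears one hydrogen and the oxygen O8, and it is double-bonded to C5. C3 is a ketone carbon with a methyl group and the carbonyl oxygen O6. An acetyl group, with its carbonyl carbon C2, sits on O8. In both reactions that acetyl group changes oxygens: the O6-C2 bond forms and the O8-C2 bond breaks. In the same step C4-O8 rises to a double bond, O6-C3 drops to a single bond, C3-C5 rises to a double bond and C5-C4 drops to a single bond. The varied group stays on C5, an atom in neither the bond that forms nor the bond that breaks; C5 stands next to C3 and C4, the carbons that carry O6 and O8. Each product is an enol ester with the acetyl group on O6, the methyl group still on C3, and C4 as an aldehyde carbon.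

No structure is optimised anew for the other kind of energy: geometries and harmonic frequencies are those of B3LYP-D3(BJ)/def2-SVP; gaps of 1.0 kcal/mol or less are left uncalled; every barrier below is computed at B3LYP-D3(BJ)/def2-SVP in the gas phase; both members' barriers are counted from the reactant at its lowest located minimum; a free energy here means 298.15 K and an ideal gas at 1 atm for every molecule.

In electronic energy one finds a barrier of 18.0 kcal/mol for the cyanomethyl member and of 16.7 kcal/mol for the fluoro member: the fluoro member has the lower barrier, by 1.3 kcal/mol.

For the cyanomethyl member the barrier in free energy is 18.7 kcal/mol, for the fluoro member it is 17.1 kcal/mol; between the two lies a gap of 1.6 kcal/mol, the fluoro member being the lower.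

The barriers move by +0.7 kcal/mol for the cyanomethyl member and by +0.4 kcal/mol for the fluoro member between electronic energy and free energy; the fluoro member's barrier less the cyanomethyl member's makes a gap of -1.3 kcal/mol before the change and of -1.6 kcal/mol after, a move of 0.3 kcal/mol.

Taking the counted pairs of the class together, 311 pairs of 235 reactions, a barrier's move has a median size of 0.6 kcal/mol, a gap's move one of 0.4 kcal/mol, and eight of ten gaps move by no more than 0.7 kcal/mol; counted over the 175 pairs whose gap is called in electronic energy: the same order in free energy in 148, the other order in none, too close to call in 27; the count takes in this pair too.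

With a further pair of the class in view, the estimate of the gap in free energy is the gap in electronic energy, to within 0.7 kcal/mol in eight cases of ten; the barriers themselves move somewhat further: 0.6 kcal/mol in the median against 0.4 kcal/mol, less than twice as far; the 0.7 kcal/mol comes from the spread of the gaps' moves and says nothing of the error of the harmonic treatment.

Worked on this pair: a move of 0.3 kcal/mol, within the allowance of 0.7 kcal/mol; and the order stands: the lower barrier is the fluoro member's in electronic energy and in free energy.

How often such an estimate holds was counted on some computed cases of the class; for further cases it may hold less often.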